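Start with what the drawing shows: `C[C@:1]12[C@@H](C(N)=O)C[C@H:8]([CH:7]=[N:2]1)[N:6]=[N:4]2>>C[C:1]1=[N:2][CH:7]=[CH:8]C[C@@H]1C(N)=O.[N:6]#[N:4]`. C1 is a quaternary carbon. It carries a methyl group and is bonded to N2, to N4, and to a ring carbon that bears the carboxamide group. A methylene group links that ring carbon to C8, the other bridgehead, which holds one hydrogen. C8 is bonded to C7 and to N6. C7 also holds one hydrogen and is joined to N2 by the double bond of an imine. N4 and N6 form a double-bonded bridge between C1 and C8.

As drawn, from left to right, this step is a retro-Diels-Alder loss of dinitrogen from the bicyclic adduct of an azine and an alkene.

Which bonds have to change? Two bonds break, C1-N4 and N6-C8, and the bridge leaves as `[N:6]#[N:4]`. N4-N6 ends as its triple bond. In the ring left behind, `C[C:1]1=[N:2][CH:7]=[CH:8]C[C@@H]1C(N)=O`, C1-N2 rises to a double bond, C7-C8 rises to a double bond, and C7-N2 drops to a single bond.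

How hard should this loss of nitrogen be? From the structures one would expect dinitrogen to be an excellent fragment to lose. The forecaster reasoned that a bridge of this kind should give up its nitrogen easily. It expected a barrier well below that of a simple carbon-nitrogen homolysis.

Which of the two breaking bonds should go first? The forecaster judged the bond from the quaternary C1 to N4 to be weaker than the bond from N6 to the secondary C8. It expected C1-N4 to stretch first and N6-C8 to follow within the same transition state.

Where should the transition state lie, and how many stages should there be? The forecaster expected a strongly exothermic step, since the new ring would gain conjugation between imine and alkene. Such a step should pass an early transition state that resembles the reactant. The forecaster concluded that the whole change would run through a single saddle with no intermediate.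

Now the path itself. Energies are given in electronic energy at B3LYP-D3(BJ)/def2-SVP in the gas phase, unless something else is named, and a barrier is counted from the minimum at the reactant end of the path. The bond orders are of Wiberg's kind, in the IAO basis. The two bonds to look at in the molecule are C1-N4 and N6-C8, and 1% into the stretch of the path in which the bonds change, the electronic energy at B3LYP-D3(BJ)/def2-SVP in the gas phase stands at 1.3 kcal/mol above the minimum at the reactant end of the path; C1-N4 is 1.58 Å long (bond order 0.86), N6-C8 is 1.55 Å long (0.90).

How high is the saddle that lies ahead? The calculation finds a barrier in electronic energy above the minimum at the reactant end of the path at B3LYP-D3(BJ)/def2-SVP in the gas phase that comes to 8.3 kcal/mol. Beside it stands a barrier in electronic energy above the minimum at the reactant end of the path at ωB97M-V/def2-TZVP//B3LYP-D3(BJ)/def2-SVP in the gas phase that comes to 12.0 kcal/mol. For the height of the climb, the blind forecast of 26.0 kcal/mol for the barrier in electronic energy above the minimum at the reactant end of the path at B3LYP-D3(BJ)/def2-SVP in the gas phase came out 17.7 kcal/mol too high.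

Where on the path does this saddle stand? The transition state comes at 28% of the stretch of the path in which the bonds change. The blind forecast that the transition state would be early holds: judged by how far the bond changes have come, the transition state is early.

Do the two breaking bonds change one after the other? Their midpoints answer this. C1-N4 reaches half of its change at 34% of the stretch of the path in which the bonds change, and N6-C8 reaches half of its change at 34% of that stretch. At the saddle the picture is the same: at the transition state, C1-N4 and N6-C8 are about equally far along. The blind forecast that C1-N4 would change before N6-C8 along the path does not hold: along the path C1-N4 and N6-C8 change together.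

Does the path stop anywhere on the way, at an intermediate between the two ends? Concerning its course, the forecast that the path would run in one stage holds: the path runs in one stage.

What do the two bonds look like once the saddle lies behind? The same pair is the one to read again. 49% into the stretch of the path in which the bonds change, the electronic energy at B3LYP-D3(BJ)/def2-SVP in the gas phase stands at 1.1 kcal/mol above the minimum at the reactant end of the path; C1-N4 is 2.05 Å long (bond order 0.26), N6-C8 is 2.06 Å long (0.28).

The point at 49% of that stretch is not the path's end: its energy stands 34.7 kcal/mol above the minimum at the product end of the path. Overall, the step has a reaction energy of -33.6 kcal/mol in electronic energy between the minima at the two ends of the path at B3LYP-D3(BJ)/def2-SVP in the gas phase.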